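`C1C[C@@H:1]([O:8][CH:4]=[O:7])[CH2:5]C1`

The new bond that has to form is H5-O7; the two that have to break are H5-C5 and C1-O8. In the same step, C5-C1 rises to a double bond, O8-C4 rises to a double bond and C4-O7 drops to a single bond. H5 passes from C5 to O7, and at the transition state the reacting atoms form a ring of six atoms.

Two starting molecules are on the bench of this comparison: the cyclopentyl member `C1C[C@@H:1]([O:8][CH:4]=[O:7])[CH2:5]C1` and the propyl member `C[CH2:5][CH2:1][O:8][CH:4]=[O:7]`. They differ in the group on O8 and in nothing else. That group is no bystander, as it contains C1 and C5, the two carbons that give up O8 and H5. In the propyl member C1 is a methylene end, and its neighbour C5 carries a methyl group. In the cyclopentyl member C1 and C5 are neighbouring atoms of a five-membered ring. The change therefore sits on the very atoms that lose a bond.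

What has to be known? How high is the barrier in each member? Does the change reach C1-O8 alone, or H5-C5 and H5-O7 as well?

Energies need a convention: energies are given in electronic energy at ωB97M-V/def2-TZVP//B3LYP-D3(BJ)/def2-SVP in the gas phase, unless something else is named, and a barrier is counted from the reactant at its lowest located minimum. For this pair, going from the propyl member to the cyclopentyl member lowers the barrier in electronic energy above the reactant at its lowest located minimum at ωB97M-V/def2-TZVP//B3LYP-D3(BJ)/def2-SVP in the gas phase by 6.7 kcal/mol, from 53.7 kcal/mol to 47.0 kcal/mol. Does that gap hang on the method? For the same two members, the barrier in electronic energy above the reactant at its lowest located minimum at B3LYP-D3(BJ)/def2-SVP in the gas phase for the cyclopentyl member, 42.4 kcal/mol, is lower than that for the propyl member, 49.8 kcal/mol.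

A barrier is one number, and the transition states have to be opened as well. For what comes next, charges are IAO charges and bond orders are Wiberg bond orders in the IAO basis, at B3LYP-D3(BJ)/def2-SVP.

The bond to ask about is C1-O8, the one attached to the group that was changed. How long is it at each transition state? C1-O8 at the transition state of the propyl member, 2.02 Å, is shorter than that bond at the transition state of the cyclopentyl member, 2.11 Å. What charge sits at its two ends? At the carbon end, the charge on C1 at the transition state of the propyl member, -0.04 e, is more negative than that at the transition state of the cyclopentyl member, 0.11 e. At the oxygen end, the charge on O8 at the transition state of the propyl member, -0.46 e, is more positive than that at the transition state of the cyclopentyl member, -0.49 e.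

Then the travelling hydrogen: do H5-C5 and H5-O7 tell the members apart? The two members are about the same in the H5-O7 distance, the H5-C5 distance, the charge on H5, the charge on C5 and the charge on O7, all at the transition state. Where on the path does the saddle point lie? The transition state is central in both members.

The step ends at `O=CO`, common to both members, beside `C1=CCCC1` or `C=CC`. How do the two ends of the step compare in energy? The reaction energy in electronic energy between the separate, relaxed molecules of the two sides at ωB97M-V/def2-TZVP//B3LYP-D3(BJ)/def2-SVP in the gas phase for the propyl member, 17.3 kcal/mol, and that for the cyclopentyl member, 18.0 kcal/mol, are about the same.

Does the barrier go along with the C1-O8 distance at the transition state?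

In this pair the lower barrier in electronic energy above the reactant at its lowest located minimum at ωB97M-V/def2-TZVP//B3LYP-D3(BJ)/def2-SVP in the gas phase goes with the longer C1-O8 distance at the transition state.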